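For the step `CO[C:7]1=[N:8][C@H:9](c2cccc([N+](=O)[O-])c2)[CH2:2]1>>CO[C:7](/[N:8]=[CH:9]/c1cccc([N+](=O)[O-])c1)=[CH2:2]`, how far along its path does the saddle point lie, and where does that stand among the steps of its class?

C2-C9 is the one bond that breaks, and no bond forms between atoms that are unbonded in the reactant. The other three changes are changes of order within the same skeleton: C2-C7 rises to a double bond, N8-C9 rises to a double bond, and C7-N8 drops to a single bond. In the reactant, the four atoms C2, C7, N8 and C9 make up a four-membered ring. C7 and N8 share the double bond of that ring, C9 is bonded to N8 and to C2, and C2 closes the ring back to C7.

The step drawn here, read from left to right, is a four-electron ring opening of a 1-azetine.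

The account of the step starts from what each of these atoms bears. C7 carries a methoxy group, bonded through its oxygen, and no hydrogen. C2 is a methylene carbon with two hydrogens and no other substituent. N8 carries no substituent at all. C9 carries one hydrogen and a nitrophenyl ring, with the nitro group meta to the ring carbon bonded to C9, and C9 is the one stereocentre of the reactant as drawn.

The product is an open chain that runs C2, C7, N8, C9, and the two atoms that were bonded in the ring are now its two ends. C2 is a methylene end, doubly bonded to C7. C7 keeps its methoxy group and is singly bonded to N8. N8 is doubly bonded to C9, and C9 keeps its hydrogen and its nitrophenyl ring. The stereocentre at C9 is gone in the product, and the N8-C9 double bond is drawn with C7 and the nitrophenyl ring on opposite sides. Every substituent stays on the atom that bore it in the reactant, no hydrogen moves, and no atom enters or leaves, which makes reactant and product isomers.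

A bond's progress is the share made of its change in Wiberg bond order from end to end of the path; the energies, electronic, in the gas phase, at B3LYP-D3(BJ)/def2-SVP, count from the minimum at the reactant end of the path. The step has a barrier of 29.5 kcal/mol and a reaction energy of -0.4 kcal/mol. The saddle point in numbers: C2-C9 2.16 Å (bond order 0.53). The 284 steps of its class, computed alike, have a median of 46% for how far the breaking bond has come at the saddle point, and eight of ten lie between 44% and 50%; here it is 49%: this step lies at the upper edge of that span, within a point of its end. Up to a reaction energy of -6.2 kcal/mol, their median, these steps make up the more downhill half, with saddle points at a median of 45%; the other half at 47%: in this class the bonds have come less far at the saddle points of the more downhill steps; this step is of the less downhill half. Three classes, computed alike and ordered by their median reaction energies, each with that median and, behind it, the median of how far the bonds have come at its saddle points: 196 steps of the kind a retro-Diels-Alder loss of dinitrogen from the bicyclic adduct of an azine and an alkene: -35.2 kcal/mol, 39%; 36 steps of the kind a transfer of two hydrogens from an amine borane to an imine: -19.1 kcal/mol, 38%; this step's own class, 284 steps: -6.2 kcal/mol, 46%. A next step of this step's class has 4 points to allow for around the class's median: eight of ten or more of its steps keep within that; less far the more downhill that next step is. On the same geometries the more reliable ωB97M-V/def2-TZVP gives this step a barrier of 34.8 kcal/mol and a reaction energy of +6.1 kcal/mol. In electronic energy the path therefore ends above its start, not below. A path's ends need not be the lowest conformers: between the lowest located minima of the two sides, ωB97M-V/def2-TZVP gives an electronic reaction energy of +1.9 kcal/mol. At ωB97M-V/def2-TZVP the median reaction energy for this step's class would be about -1 kcal/mol in place of -6.2 kcal/mol.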